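Which bonds change in the step `CO[c:2]1o[cH:3][cH:9][cH:4]1.N#C/[CH:8]=[CH:5]/Cl>>CO[C@@:2]12O[C@@H:3]([CH:9]=[CH:4]1)[C@H:5](Cl)[C@H:8]2C#N`, and how high is its barrier?

The furan `CO[c:2]1[cH:4][cH:9][cH:3]o1` carries a methoxy group on C2, a ring carbon bonded to the ring oxygen and to C4. C3, the other carbon bonded to the ring oxygen, bears a hydrogen, and C4 and C9 bear one each. As drawn, the ring has its double bonds at C2-C4 and C9-C3, with C4-C9 a single bond between them. The partner `N#C/[CH:8]=[CH:5]/Cl` is an alkene whose two carbons, C8 and C5, each bear one hydrogen. C8 carries the cyano group and C5 the chlorine atom, and the two groups stand trans across C8-C5 as drawn.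

As drawn, from left to right, this step is a Diels-Alder reaction.

Two bonds form: C2-C8 joins the methoxy-bearing carbon to the cyano-bearing carbon, and C3-C5 joins the other oxygen-bearing ring carbon to the chlorine-bearing carbon. C2-C4 drops to a single bond, C9-C3 drops to a single bond, and C8-C5 drops to a single bond. C4-C9 rises to a double bond. At the saddle point the reacting atoms C2, C4, C9, C3, C5 and C8 form a ring of six atoms, and the shape of the transition state is endo.

The product `CO[C@:2]12[CH:4]=[CH:9][C@H:3](O1)[C@H:5](Cl)[C@H:8]2C#N` holds a new six-membered carbon ring of C2, C4, C9, C3, C5 and C8, and the oxygen of the furan now bridges C2 and C3. C2 bears the methoxy group, the bridging oxygen, C4 and C8; C3 bears that oxygen, C9, C5 and a hydrogen. C8 keeps the cyano group and C5 the chlorine atom, each beside its hydrogen.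

The geometries come from B3LYP-D3(BJ)/def2-SVP; the barriers, electronic energies in the gas phase, count from the separated molecules. The barrier of this step: 17.1 kcal/mol at M06-2X/def2-TZVP; 16.4 kcal/mol at ωB97M-V/def2-TZVP; the move, -0.7 kcal/mol. That move has a median of +0.7 kcal/mol in its class (3,831 steps computed alike) and runs from -0.2 kcal/mol to +1.2 kcal/mol in eight of ten: this step lies under the lower end of that span. For a next step of this class computed alike: add the class's median to the barrier at M06-2X/def2-TZVP and allow for 0.9 kcal/mol: so near the sum came to the barrier at ωB97M-V/def2-TZVP in eight of ten or more of these steps. For this step the sum is 17.8 kcal/mol and the barrier at ωB97M-V/def2-TZVP 16.4 kcal/mol: 1.4 kcal/mol apart, outside the allowance.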